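`C[N:5]=[N+:9]=[N-:7].c1coc(C[C:6]#[CH:4])n1`

How does this azide join this alkyne, which bonds change, and in what order?

Let us start with the bonds that have to be made, N5-C4 and N7-C6, and read them off the reaction as drawn: `C[N:5]=[N+:9]=[N-:7].c1coc(C[C:6]#[CH:4])n1>>C[n:5]1[n:9][n:7][c:6](Cc2ncco2)[cH:4]1`. As for bonds to break, every pair of atoms joined in the two reactants stays joined in the product. In the azide the chain runs from the methyl group through N5 and N9 to N7, with a formal plus charge on N9 and a formal minus charge on N7. N5-N9 and N9-N7 are both drawn double there. In the alkyne C4 carries a hydrogen, C6 carries the methylene group that leads to the oxazole ring, and C4-C6 is drawn triple. In the product N5, N9, N7, C6 and C4 make up a ring of five atoms, with the methyl group still on N5 and the methylene group still on C6. C4 now stands next to N5, and C6 next to N7.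

As drawn, from left to right, this step is a 1,3-dipolar cycloaddition of an azide to an alkyne.

Now we can walk along the path, from the reactant end to the product end. For the energies on that walk, unless the sentence names something else, read every energy as electronic energy at B3LYP-D3(BJ)/def2-SVP in the gas phase and every barrier as measured from the complex of the two partners. For the bonds, the bond orders are of Wiberg's kind, in the IAO basis and the charges are IAO charges.

Keep your eye on the two pairs of atoms, N5 with C4 and N7 with C6. 1% of the way along the stretch of the path in which the bonds change, the electronic energy at B3LYP-D3(BJ)/def2-SVP in the gas phase lies 12.1 kcal/mol above the complex of the two partners; N5-C4 measures 2.47 Å (bond order 0.07), N7-C6 measures 2.55 Å (0.06).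

Where does the transition state lie? The transition state comes at 30% of the stretch of the path in which the bonds change. How high is that saddle point? That climb comes out as an 18.2 kcal/mol barrier at B3LYP-D3(BJ)/def2-SVP in the gas phase, in electronic energy, above the complex of the two partners. Beside it stands a 22.3 kcal/mol barrier at ωB97M-V/def2-TZVP//B3LYP-D3(BJ)/def2-SVP in the gas phase, in electronic energy, above the complex of the two partners.

How far have the bond changes come there? Judged by how far the bond changes have come at the transition state, 21% on average (under 40% early, over 60% late), the transition state is early; the per cent of the stretch says where it lies on the way, which is another measure. Which of the two new bonds, N5-C4 or N7-C6, has come further at that point? At the transition state, N5-C4 and N7-C6 are about equally far along. And do they change together or one after the other? Along the path N5-C4 and N7-C6 change together.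

Now look again at N5 with C4 and N7 with C6, on the other side of the transition state. 49% of the way along the stretch of the path in which the bonds change, the electronic energy at B3LYP-D3(BJ)/def2-SVP in the gas phase lies 12.6 kcal/mol above the complex of the two partners; N5-C4 measures 1.99 Å (bond order 0.54), N7-C6 measures 1.98 Å (0.56).

From the point at 49% of that stretch the energy has 86.4 kcal/mol yet to fall to the minimum at the product end of the path. For the step as a whole, the calculation gives a reaction energy of -73.8 kcal/mol at B3LYP-D3(BJ)/def2-SVP in the gas phase, in electronic energy, between the minima at the two ends of the path.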